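The bonds to be made and broken can be read off the drawing: `C/[CH:6]=[CH:7]/[CH2:8][CH2:5]/[CH:1]=[CH:3]/c1cccnc1>>C[C@@H:6]([CH:7]=[CH2:8])[C@H:3](c1cccnc1)[CH:1]=[CH2:5]`. C6-C3 forms and C8-C5 breaks, one new carbon-carbon bond for one lost. Walk along the starting chain to see where those atoms stand. C6 carries the methyl group and is double-bonded to C7. C7 is joined to C8, C8 to C5, and C5 to C1, with C8 and C5 as the two methylene groups in the middle of the chain. C1 is double-bonded to C3, and C3 carries the pyridine ring. Both double bonds are drawn trans. So the reacting part is a string of carbons with a double bond at each end and the single bond C8-C5 in the middle, and a synthetic chemist reads that layout as a Cope rearrangement. The ends of the string, C6 and C3, are the atoms that get joined, and the middle bond is the one that goes.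

The double bonds have to shift along with that. C6-C7 drops to a single bond, and C1-C3 drops to a single bond. C7-C8 rises to a double bond, and C5-C1 rises to a double bond. In the product, C8 and C5 are the methylene ends of two vinyl groups. C6 bears the methyl group, a hydrogen, the vinyl group C7-C8 and the new bond to C3. C3 bears the pyridine ring, a hydrogen, the vinyl group C1-C5 and that same new bond. Both C6 and C3 are stereocentres in the drawn product, and the pyridine ring comes through untouched. At the saddle point the calculation has the reacting atoms in a ring of six atoms, in the shape of a boat. How high does that saddle point stand?

Each number in a solvent rests on single points at the gas-phase geometries, in electronic energy at B3LYP-D3(BJ)/def2-SVP, and is set against the gas phase; the barrier is counted from the minimum at the reactant end of the path; up to 0.5 kcal/mol counts as about the same. The calculation gives this step a barrier of 39.3 kcal/mol in the gas phase. In acetonitrile the conductor-like model lowers the barrier by 0.2 kcal/mol and SMD raises it by 0.9 kcal/mol: the first counts as about the same as in the gas phase. In toluene the conductor-like model lowers the barrier by 0.1 kcal/mol and SMD raises it by 1.5 kcal/mol: the first counts as about the same as in the gas phase. Between the two solvents in the conductor-like model the barrier differs by 0.1 kcal/mol, which counts as about the same. The charges are IAO charges. The labelled atoms are the chain carbons C6, C7, C8, C5, C1 and C3 as drawn: C6-C3 forms, C8-C5 breaks, C6-C7 and C1-C3 drop to single bonds, and C7-C8 and C5-C1 rise to double bonds. Signs aside, the labelled atoms bear about as much charge at the transition state as at the reactant end of the path. Of every 100 steps computed alike whose labelled atoms bear about as much charge, signs aside, at the transition state, acetonitrile in the conductor-like model lowers the barrier in 51, leaves it about the same in 33 and raises it in 16: this step is one of the 33 with about the same barrier; in SMD acetonitrile raises this step's barrier. B3LYP-D3(BJ)/def2-SVP puts this step's gas-phase barrier too low: on the same geometries ωB97M-V/def2-TZVP gives 47.4 kcal/mol.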